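Note to self, the two reactions, acetyl member and then cyclopropyl member: `CC(=O)/[CH:9]=[N+:8](/C)[O-:3].FC(F)(F)[C:7]#[CH:6]>>CC(=O)[C@@H:9]1[N:8](C)[O:3][CH:6]=[C:7]1C(F)(F)F` and `C/[N+:8]([O-:3])=[CH:9]/C1CC1.FC(F)(F)[C:7]#[CH:6]>>C[N:8]1[O:3][CH:6]=[C:7](C(F)(F)F)[C@H:9]1C1CC1`.

The two reactions shown share their class: either one, taken from left to right as drawn, is a 1,3-dipolar cycloaddition of a nitrone to an alkyne.

Same in both: the alkyne on the left, with a hydrogen on C6 and the trifluoromethyl group on C7, and the nitrone core, with O3 and a methyl group on N8 and a hydrogen on C9. N8 carries the formal positive charge and O3 the formal negative one. Each left-hand side is two separate molecules; each right-hand side is one molecule with no formal charges, built around a five-membered ring of C9, N8, O3, C6 and C7. The new bonds on the right are C9-C7 and O3-C6. None of the bonds between the labelled atoms is gone, but C9-N8 drops to a single bond, and C7-C6, a triple bond on the left, is a double bond on the right.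

The one changed group is the one on C9: acetyl in the acetyl member, cyclopropyl in the cyclopropyl member. C9 is itself an atom whose bonds change, so the group sits directly on such an atom on both sides: on the left on the carbon of the C9-N8 double bond, on the right on the ring carbon bonded to N8 and C7.

Lower means further towards the negative; at 1.0 kcal/mol or less apart, two reaction energies are too close to call; for both members the reaction energy is taken between the separate, relaxed molecules of the two sides, right-hand side less left-hand side; reactants and products keep the structures optimised at B3LYP-D3(BJ)/def2-SVP, where their harmonic frequencies are computed as well; the level B3LYP-D3(BJ)/def2-SVP and the gas phase are common to the four reaction energies; in the free energies the temperature is 298.15 K and each molecule is an ideal gas at 1 atm; two molecules end as one in both reactions: translation and rotation are given up for vibration, a loss of entropy that the free energy counts and the electronic energy does not.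

Taken in electronic energy, the reaction energy is -54.7 kcal/mol in the acetyl member's case and -58.4 kcal/mol in the cyclopropyl member's: the cyclopropyl member is lower in reaction energy by 3.7 kcal/mol.

The acetyl member's reaction energy in free energy amounts to -39.3 kcal/mol, the cyclopropyl member's to -41.0 kcal/mol; the cyclopropyl member's reaction energy is the lower of the two, by 1.7 kcal/mol.

Run the cyclopropyl member's reaction forwards and the acetyl member's backwards, on paper: the energy of that exchange is the cyclopropyl member's reaction energy less the acetyl member's.

From electronic energy to free energy, +15.4 kcal/mol is the shift of the acetyl member's reaction energy and +17.4 kcal/mol that of the cyclopropyl member's; that takes the difference from -3.7 kcal/mol to -1.7 kcal/mol: a change of 2.0 kcal/mol.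

The count for this class covers 299 pairs built from 305 reactions: a reaction energy shifts by 16.8 kcal/mol in the median, a difference by 0.5 kcal/mol (sizes only); eight in ten differences change by 1.1 kcal/mol at most; for the 191 pairs that can be ranked in electronic energy, the ranking in free energy is the same in 175, reversed in none and too close to call in 16; this pair is part of that count.

If the pair is a new one of this class, the difference in electronic energy is kept as the estimate in free energy, with 1.1 kcal/mol either way covering eight cases out of ten; the ranking is kept in 175 of 191 ranked pairs; for a single reaction energy the median shift is 16.8 kcal/mol, two times the difference's 0.5 kcal/mol or more; agreement between the two settings is counted; the accuracy of the harmonic treatment is a separate matter.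

The rule, applied to this pair, misses by 2.0 kcal/mol, outside the 1.1 kcal/mol allowed; and the cyclopropyl member keeps the lower reaction energy from electronic energy to free energy.

How often such an estimate holds was counted on some computed cases of the class; for further cases it may hold less often.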